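`N[C:4](=O)[CH3:2].[O:5]=[N:6][NH2:3]`

What has to happen to the bonds? C2-C4 breaks, while C2-N6 forms and C4-N6 forms. The two starting molecules are `N[C:4](=O)[CH3:2]` and `[O:5]=[N:6][NH2:3]`. In the amide, the methyl carbon C2 is joined to the carbonyl carbon C4. In the other molecule, N6 carries the oxygen O5 and the amino nitrogen N3. The product `N[C:4](=O)[N+:6]([O-:5])([NH2:3])[CH3:2]` has N6 standing between C2 and C4, with a formal positive charge on N6 and a formal negative charge on O5. So one nitrogen atom is inserted into a carbon-carbon bond. At the saddle point C2, C4 and N6 form a ring of three atoms, and O5 and N3 lie outside that ring.

A sceptic asks at once what any height quoted for this step refers to. As the convention, the level is B3LYP-D3(BJ)/def2-SVP in the gas phase and the energies are given in electronic energy, unless something else is named; a barrier is counted from the separated molecules. The saddle point and the minima on both sides were optimised there, and every other level is a single point on those structures.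

How does the height of this step answer to the choice of level? What does leaving out the dispersion term do? In the calculation, going from B3LYP-D3(BJ)/def2-SVP to B3LYP/def2-SVP//B3LYP-D3(BJ)/def2-SVP, in electronic energy in the gas phase, raises the barrier, counted from the separated molecules, by 5.2 kcal/mol.

What does a different functional with a different basis set do? Here going from B3LYP-D3(BJ)/def2-SVP to M06-2X/def2-TZVP//B3LYP-D3(BJ)/def2-SVP, in electronic energy in the gas phase, raises the barrier, counted from the separated molecules, by 5.8 kcal/mol.

And the remaining level? For it, going from B3LYP-D3(BJ)/def2-SVP to ωB97M-V/def2-TZVP//B3LYP-D3(BJ)/def2-SVP, in electronic energy in the gas phase, raises the barrier, counted from the separated molecules, by 8.3 kcal/mol.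

Shifts alone leave open where the heights themselves stand. How high is the step at the geometry's own level? The calculation finds a barrier of 54.4 kcal/mol in electronic energy above the separated molecules at B3LYP-D3(BJ)/def2-SVP in the gas phase. Next comes a barrier of 59.6 kcal/mol in electronic energy above the separated molecules at B3LYP/def2-SVP//B3LYP-D3(BJ)/def2-SVP in the gas phase. The third value computed is a barrier of 60.2 kcal/mol in electronic energy above the separated molecules at M06-2X/def2-TZVP//B3LYP-D3(BJ)/def2-SVP in the gas phase. The series closes with a barrier of 62.8 kcal/mol in electronic energy above the separated molecules at ωB97M-V/def2-TZVP//B3LYP-D3(BJ)/def2-SVP in the gas phase.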